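`O=[S:8]1(=O)[CH2:2][CH:5]=[CH:3][C@@H:4]1c1cccc(F)c1>>O=[S:8]=O.Fc1cccc(/[CH:4]=[CH:3]\[CH:5]=[CH2:2])c1`

`O=[S:8]1(=O)[CH2:2][CH:5]=[CH:3][C@H:4]1Oc1ccccc1>>O=[S:8]=O.c1ccc(O/[CH:4]=[CH:3]\[CH:5]=[CH2:2])cc1`

As drawn, from left to right, either reaction is a cheletropic loss of sulfur dioxide from a 3-sulfolene to a diene.

The single change is the group on C4: the 3-fluorophenyl member has a benzene ring bonded to C4 through a ring carbon, with fluorine meta to that carbon, and the phenoxy member has a phenoxy group bonded to C4 through its oxygen. The rest of the skeleton is shared. Each reactant is a five-membered ring sulfone. S8 carries two oxo oxygens and is bonded to C2 and C4. C2 is a methylene, bonded to C5; a double bond joins C5 to C3; C3 is bonded to C4, a stereocentre with one hydrogen. In both members, C2-S8 and C4-S8 break, and no bond forms between atoms that were unbonded. C2-C5 rises to a double bond, C3-C4 rises to a double bond, and C5-C3 drops to a single bond. The varied group therefore stands directly on a reacting atom, C4. S8 leaves with its two oxygens as sulfur dioxide. The other product is an open four-carbon diene, running C2, C5, C3, C4, with the varied group on the chain end at C4 and the C3-C4 double bond drawn Z.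

Gaps of 1.0 kcal/mol or less are left uncalled; each structure is the one optimised in the gas phase, with the solvent model added by a single-point calculation; both members' barriers are counted from the reactant at its lowest located minimum; all barriers here are electronic energies from one level, B3LYP-D3(BJ)/def2-SVP.

The 3-fluorophenyl member's barrier stands at 19.2 kcal/mol and the phenoxy member's at 17.1 kcal/mol in the gas phase; the phenoxy member's is the lower by 2.1 kcal/mol.

In a conductor-like polarizable continuum model of toluene the calculation gives 20.1 kcal/mol for the 3-fluorophenyl member and 17.2 kcal/mol for the phenoxy member: the two lie 2.9 kcal/mol apart, and the phenoxy member has the lower barrier.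

The 3-fluorophenyl member's barrier moves by +0.9 kcal/mol from the gas phase to the conductor-like model of toluene, the phenoxy member's by +0.1 kcal/mol; taken as the phenoxy member's barrier less the 3-fluorophenyl member's, the gap is -2.1 kcal/mol in the gas phase and -2.9 kcal/mol in the conductor-like model of toluene, a move of 0.8 kcal/mol.

Over 397 counted pairs, made of 293 reactions of this class, 0.6 kcal/mol is the median size of a barrier's move and 0.4 kcal/mol that of a gap's; eight of ten gaps move by 0.8 kcal/mol or less; of the 225 pairs whose gap is called in the gas phase, the order in the conductor-like model of toluene is the same in 197, the reverse in none and too close to call in 28; this pair is among those counted.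

For a further pair of this class, carry the gap over from the gas phase to the conductor-like model of toluene unchanged and allow 0.8 kcal/mol, which covers eight cases of ten; the barriers themselves move somewhat further: 0.6 kcal/mol in the median against 0.4 kcal/mol, less than twice as far; how true the continuum model is lies outside these numbers.

Here the gap moves by 0.8 kcal/mol, which is within the allowance of 0.8 kcal/mol; the pair's order holds: the phenoxy member has the lower barrier in the gas phase and in the conductor-like model of toluene.

How often such an estimate holds was counted on some computed cases of the class; for further cases it may hold less often.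

With the geometries unchanged, a better level, ωB97M-V/def2-TZVP, gives gas-phase barriers of 34.7 kcal/mol for the 3-fluorophenyl member and 29.9 kcal/mol for the phenoxy member.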